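Read as drawn, `C[CH:1]=[C:6]=O.C[C:8]1=[CH:3]C1>>C[C@H:1]1[C:6](=O)[C@H:3]2C[C@@:8]12C` carries a methyl group on two of its reacting carbons, C1 and C8. As drawn, from left to right, this step is a [2+2] cycloaddition of a ketene with an alkene to a cyclobutanone. In the ketene `C[CH:1]=[C:6]=O`, C1 bears the methyl group and one hydrogen, and C6 bears the oxygen. The alkene `CC1=CC1` is a methylcyclopropene, with its double bond inside a three-membered ring. In `C[C:8]1=[CH:3]C1`, that double bond joins C8, which bears the methyl group, to C3, which bears one hydrogen. The right side holds one molecule, the bicyclic ketone `C[C@H:1]1[C:6](=O)[C@H:3]2C[C@@:8]12C`. Two bonds form in it. C1-C8 is a new bond, and it joins the two carbons that bear methyl groups. C6-C3 is the other new bond. C1-C6 drops to a single bond. C3-C8 drops to a single bond. C8 carries no hydrogen on either side, and on the right it is a quaternary centre. The product as drawn has defined stereocentres at C1, C3 and C8. For both reaction energies the reactant side's energy is taken off the product side's: a difference between the separate, relaxed molecules of the two sides; the geometries, the harmonic frequencies and the energies all come from one level, B3LYP-D3(BJ)/def2-SVP in the gas phase; the class is one in which two molecules become one. In electronic energy the reaction energy is -52.5 kcal/mol, with zero-point energy -47.5 kcal/mol: this step's correction comes to +5.0 kcal/mol. The correction is a change in zero-point energy, the energy that every vibration keeps even at absolute zero: where two molecules join, part of their translation and rotation turns into new vibrations, which add to the product side's zero-point energy. Leaving the class aside and counting all 22,029 computed steps in which two molecules become one, none larger than 28 non-hydrogen atoms, the corrections centre on a median of +4.5 kcal/mol, with four in five between +3.4 kcal/mol and +5.6 kcal/mol; so a step of no known class is estimated by its electronic reaction energy plus 4.5 kcal/mol, with 1.1 kcal/mol as the margin. That count is mostly of cycloadditions, though, and a whole class of any kind can lie outside its margin. The 85 steps counted for this class have their median correction at +4.1 kcal/mol, and four in five of the corrections lie between +3.5 kcal/mol and +5.0 kcal/mol; the step told here stands at the upper end of that range. The class's rule gives a further step's reaction energy with zero-point energy as its electronic reaction energy plus 4.1 kcal/mol, give or take 0.9 kcal/mol, as far as that range reaches from the median; the two margins come from how far the corrections scatter; the error of the level itself is in neither. The coarser rule, worked on this step, gives -48.0 kcal/mol where the calculation has -47.5 kcal/mol: 0.5 kcal/mol apart, inside the coarser rule's margin of 1.1 kcal/mol. The class's rule on this step: -52.5 kcal/mol plus 4.1 kcal/mol gives -48.4 kcal/mol, 0.9 kcal/mol from the computed -47.5 kcal/mol, inside the class's margin of 0.9 kcal/mol; the nearer estimate is the coarser one.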